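`C[CH:12]([NH:4][CH:10](N)N)[CH3:5]>>C/[CH:12]=[NH+:4]/[C-:10](N)N.[CH4:5]` is the first reaction of this case, and `[H]/N=[C:11](/C)[C:9](=C)[C:13](=O)[NH2:1]>>[H]/N=[C:11](/C)[NH2:1].C=[C:9]=[C:13]=O` is the second reaction. Which of the two has the higher barrier, the release of methane from the saturated triamine or the split of the unsaturated amide into an amidine and a cumulated ketene, and is the gap between them the same in electronic energy and in free energy?

The reactant of the first reaction, `C[CH:12]([NH:4][CH:10](N)N)[CH3:5]`, is an open chain held by single bonds throughout. Its central nitrogen N4 carries one hydrogen and links two carbons. On one side stands C12, the middle carbon of an isopropyl group, with one hydrogen and two methyl groups, of which one is C5. On the other side stands C10, which bears two amino groups and the hydrogen H10. The hydrogens of this molecule sit on the methyl groups, on C12 and C10, and on the three nitrogens. C12-C5 breaks and C10-H10 breaks; C5-H10 forms. The methyl carbon C5 leaves C12 and picks up the hydrogen that C10 gives away, and the two depart as methane, `[CH4:5]`. The atoms C5, H10, C10, N4 and C12 make up the ring of five atoms at the transition state. What stays behind is `C/[CH:12]=[NH+:4]/[C-:10](N)N`. In it C12-N4 rises to a double bond, N4 is drawn with a formal positive charge, and C10, now bonded to three nitrogens and to nothing else, is drawn with a formal negative charge.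

The reactant of the second reaction, `[H]/N=[C:11](/C)[C:9](=C)[C:13](=O)[NH2:1]`, is likewise an open chain, yet it holds three double bonds. At its centre stands C9, which carries a terminal methylene group by a double bond. C9 is joined to C11, the carbon of an imine group that also bears a methyl group, and to C13, the carbonyl carbon of a primary amide whose amino nitrogen is N1. Its hydrogens sit on the imine nitrogen, on the methyl group, on the methylene group and on N1. C9-C11 breaks and C13-N1 breaks; C11-N1 forms. The amino group moves from the carbonyl carbon to the imine carbon with both of its hydrogens still attached, and the carbon skeleton parts between C9 and C11. The atoms C11, C9, C13 and N1 make up the ring of four atoms at the transition state. One product, `[H]/N=[C:11](/C)[NH2:1]`, has C11 bonded to the imine nitrogen, the methyl group and the amino nitrogen N1. In the other, `C=[C:9]=[C:13]=O`, C13-C9 rises to a double bond, and three double bonds then stand in a row from the methylene carbon to the oxygen.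

Read side by side, the drawings share several features. Each reactant is a neutral, acyclic molecule built of carbon, nitrogen and hydrogen, to which the second reaction adds one oxygen. Each carries amino groups, each is cut into two fragments, and in each a carbon-carbon bond is among those that break. In each, too, one group changes its place within the molecule by way of a ring of reacting atoms. The differences are plain as well, and they are several. The group that moves is a single hydrogen atom in the first reaction and a whole amino group in the second reaction. The first reactant has no double bond at all; the second has three. The products of the first reaction include a species drawn with separated formal charges; those of the second reaction are drawn without any. One fragment is methane in the first reaction; one is a chain of cumulated double bonds in the second reaction.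

Read off the two lists of changing bonds, one or more of the bonds that form or break in the first reaction end at a hydrogen atom, in the second reaction none does; both start from one molecule and end as more than one. All barriers here stand at ωB97M-V/def2-TZVP on geometries from B3LYP-D3(BJ)/def2-SVP in the gas phase; each barrier is counted from the minimum at the reactant end of the path. A frequency calculation at B3LYP-D3(BJ)/def2-SVP gives the zero-point and thermal terms; the temperature is 298.15 K. From electronic energy to free energy, the first reaction's barrier in kcal/mol reads 84.1 (electronic energy), 77.7 (zero-point energy added), 78.3 (enthalpy), 77.2 (free energy, harmonic, 1 atm), 76.9 (free energy, low modes after Grimme, 1 M). The second reaction's barrier in kcal/mol: electronic energy 86.3; with zero-point energy 83.9; enthalpy 83.6; free energy (harmonic, 1 atm) 84.7; free energy (low modes after Grimme, 1 M) 84.3. From 1 atm to 1 M neither free-energy barrier moves: in each reaction one species becomes one saddle point. The low modes' treatment after Grimme moves the first reaction's barrier by -0.3 and the second's by -0.4 kcal/mol in the last step, apart from the standard state.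

For the methane release and the amide split, adding zero-point energy moves the first reaction's barrier by -6.4 and the second reaction's by -2.4 kcal/mol: the first reaction's step is the lower by 4.0 kcal/mol. Every hydrogen of both reactants can be counted off the drawings, and the first reaction has thirteen modes above 2,500 cm-1 in the reactant and twelve at the saddle point; the second has eight and eight; in both the first count equals the number of bonds to hydrogen atoms. The bond C10-H10 breaks and C5-H10 forms, and the modes above 2,500 cm-1 move the first reaction's barrier by -4.1 and the second's by -0.5 kcal/mol: the first reaction's part is the lower by 3.6 kcal/mol; all other modes together move the first's by -2.3 and the second's by -1.9 kcal/mol. Between a reaction that moves a hydrogen and one that moves carbon and nitrogen alone, the zero-point step is the lower where a hydrogen is among the atoms whose bonds form or break, as in 78 of 100 pairs of this kind. The modes above 2,500 cm-1 are the stretches of the bonds to hydrogen; in the first reaction the hydrogen whose bond breaks has no such stretch at the saddle point, and that stretch's zero-point energy comes off the barrier. H10 travels from the carbon C10 to the carbon C5, and among the 830 reactions from one molecule, where a hydrogen goes from carbon to carbon, the zero-point step has a median of -3.7 and its first and last tenth at -5.2 and -2.7 kcal/mol: the first reaction's, -6.4 kcal/mol, lies below the first. The reacting atoms of the amide split are C11, C9, C13 and N1: -2.4 kcal/mol is the second reaction's zero-point step; the 2,894 reactions from one molecule with no hydrogen among the atoms whose bonds form or break, whose changing bonds close a ring of four, have a median of -1.9, with the first tenth at -3.3 and the last at -0.8 kcal/mol: it lies between the two tenths. As to methane release against amide split, the second reaction's barrier is the higher in both: by 2.2 kcal/mol in electronic energy and by 7.4 kcal/mol in free energy (low modes after Grimme, 1 M), a gap wider by 5.2 kcal/mol.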